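Alkyl groups sit on two neighbouring ring carbons in `CC(C)(C)[C:5]1=[CH:6][O:7][C:4]1(C)C>>CC(C)(C)[C:5]([CH:6]=[O:7])=[C:4](C)C`.

The step drawn here, read from left to right, is a four-electron ring opening of a 2H-oxete.

Which groups are they? C5 bears a tert-butyl group and C4 bears two methyl groups. C6 carries one hydrogen, and O7 carries no substituent.

What does the reactant's skeleton look like? It is a four-membered ring of C4, C5, C6 and O7, with a double bond between C5 and C6.

Which bonds change? O7-C4 breaks, and the ring opens at that bond. O7-C6 rises to a double bond. C5-C4 rises to a double bond. C6-C5 drops to a single bond.

What does the product look like? It is an open-chain aldehyde, with C6 as the aldehyde carbon and O7 as its oxygen. C5 bears this aldehyde group, and the new double bond to C4 makes the compound an alkene as well.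

All barriers rest on electronic energies from B3LYP-D3(BJ)/def2-SVP; the geometries are those optimised in the gas phase, and a solvent model enters by single-point energies on them; a barrier is counted from the reactant at its lowest located minimum.

This step's barrier stands at 27.5 kcal/mol in the gas phase and at 24.9 kcal/mol in a conductor-like polarizable continuum model of acetonitrile; that makes a shift of -2.6 kcal/mol.

Taking the 318 counted steps of the class together, this change of medium moves the barrier by -1.7 kcal/mol in the median; -2.4 kcal/mol to -0.8 kcal/mol covers eight of ten steps; this step is one of the counted; it lies below that span.

When a further step of the class is taken up, take 1.7 kcal/mol off its barrier in the gas phase to estimate the one in the conductor-like model of acetonitrile; the margin on that is 0.9 kcal/mol, the span's greatest distance from the median; the margin takes up the spread of the shift: how near a continuum model comes to a real solvent is another matter; with 0.9 kcal/mol of margin on 1.7 kcal/mol, eight cases of ten share the sign of the shift, while its size runs from -2.4 kcal/mol to -0.8 kcal/mol.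

With this step's own numbers the rule reads 27.5 kcal/mol less 1.7 kcal/mol, or 25.8 kcal/mol; the calculation in the conductor-like model of acetonitrile gives 24.9 kcal/mol; the two lie 0.9 kcal/mol apart, inside the margin; with nothing taken off the gap would be 2.6 kcal/mol; the margin goes by the span's longer side, so a step past the end that lies nearer the median may still be inside it.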